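To the forecaster, the reactant `C[C:6](C)([C-:8]=[NH2+:4])/[C:7](N)=C/O` was an amino-substituted carbene at C8, and the step was a shift of a group from one carbon to its neighbour. The drawn structures say this much. In the reactant C6 carries two methyl groups, C8 and the alkenyl carbon C7, and C8 is drawn with a negative charge beside a positively charged N4. In the product `C[C:6](C)=[C:8](/[C:7](N)=C/O)[NH2:4]` C7 is bonded to C8. Between the two pictures C7-C6 breaks and C8-C7 forms, while C8-C6 rises to a double bond and C8-N4 drops to a single bond. The three carbons C6, C7 and C8 make up a three-membered ring at the saddle point.

On the height of the barrier the forecaster reasoned from the groups on these atoms. It thought that the amino group on C8 would leave the carbene carbon less eager to accept a migrating group, and that this should push the barrier up. Against that, the forecaster argued that the alkenyl group should migrate well, since its pi system could overlap with the empty orbital on C8 in the bridged arrangement. It reasoned that the amino and hydroxyl groups on that alkene would help the migration further. The two methyl groups on C6 were expected to support the developing double bond. The forecaster concluded that the barrier should be moderate.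

On the shape of the transition state the forecaster reasoned from the energy balance. It judged that the conjugated product should be much more stable than the carbene, so the step was expected to release a lot of energy. The forecaster inferred that the transition state would therefore look like the reactant. It pictured C7-C6 as only partly stretched and expected C8-C7 to be still long, with C7 expected to bridge both carbons slightly closer to its origin.

Now the geometry from the calculation. For the three-membered ring the calculation gives 1.84 Å for C7-C6 and 1.70 Å for C8-C7 at the transition state. Before the bond orders, a word on what they mean: charges are IAO charges and bond orders are Wiberg bond orders in the IAO basis, at B3LYP-D3(BJ)/def2-SVP on the data set's geometries. For the two bonds to C7 the calculation gives a bond order of 0.50 for C7-C6 at the transition state and a bond order of 0.66 for C8-C7. On how far each has come: C7-C6 has made 48% of its change in bond order, and C8-C7 has made 63% of its change in bond order. For the pair, the two forming and breaking bonds have made 56% of their change in bond order on average. The other two bonds at C8 show a bond order of 1.18 for C8-N4 and a bond order of 1.27 for C8-C6. The charges on the ring carbons come out as a charge of -0.18 e on C8, a charge of 0.10 e on C7 and a charge of 0.11 e on C6.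

The remaining question is how high the saddle point stands. For the energies, the level is B3LYP-D3/TZVP in the gas phase and the energies are given in electronic energy, unless something else is named; a barrier is counted from the reactant as the data set optimised it on its own. The RGD1 data set reports no path followed from this saddle point at a DFT level; it assigned the saddle point to this reaction with a trained classifier; the energies, at B3LYP-D3/TZVP, are the set's own, and the bond orders and charges are ours, at B3LYP-D3(BJ)/def2-SVP on the set's geometries. The data set lists this step in the opposite direction: the side told here as the reactant is the one that it lists as the product, and the barrier told here is counted from the data set's own energies of the saddle point and of that side. The calculation gives a barrier in electronic energy at B3LYP-D3/TZVP in the gas phase (above the reactant as the data set optimised it on its own) that comes to 36.0 kcal/mol. For the balance of the two sides it gives a reaction energy of -34.9 kcal/mol in electronic energy at B3LYP-D3/TZVP in the gas phase (between the molecules of the two sides, each as the data set optimised it on its own). The way back has a reverse barrier of 70.9 kcal/mol in electronic energy at B3LYP-D3/TZVP in the gas phase (above the product as the data set optimised it on its own).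

That leaves the verdicts, item by item. On the barrier: the blind forecast of 17.0 kcal/mol for the barrier in electronic energy at B3LYP-D3/TZVP in the gas phase (above the reactant as the data set optimised it on its own) lies 19.0 kcal/mol under the calculated value. On the breaking bond: the blind forecast of 1.95 Å for C7-C6 at the transition state is 0.11 Å longer than the calculated value and counts as a hit. On the forming bond: the forecast of 2.05 Å for C8-C7 is 0.35 Å longer than the calculated value. On the position of the transition state: the blind forecast that the transition state would be early does not hold: the transition state is central.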